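`C[CH:4]=[N+:9]=[N-:2].C[C:5](C=O)=[CH2:6]`

Trace the step below from its reactants to its product, and say where its transition state lies and how its two new bonds are timed.

The ring in which the bonds change holds five atoms: C4, N9, N2, C5 and C6. The reaction as drawn is `C[CH:4]=[N+:9]=[N-:2].C[C:5](C=O)=[CH2:6]>>C[C@H:4]1[N:9]=[N:2][C@@:5](C)(C=O)[CH2:6]1`. As drawn, from left to right, this step is a 1,3-dipolar cycloaddition of a diazo compound to an alkene.

In `C[CH:4]=[N+:9]=[N-:2]` the carbon C4 carries a methyl group and a hydrogen and is joined by a double bond to N9, the formally positive middle nitrogen, while N2 is the formally negative terminal nitrogen. In `C[C:5](C=O)=[CH2:6]` the double bond runs from C5, which bears a methyl group and the carbonyl group, to C6, a methylene end. The product `C[C@H:4]1[N:9]=[N:2][C@@:5](C)(C=O)[CH2:6]1` is a ring with C4 joined to C6 and N2 joined to C5. Two bonds form, C4-C6 and N2-C5. C4-N9 drops to a single bond, and C6-C5 drops to a single bond. N9-N2 is drawn double on both sides. In the transition state the carbonyl group on C5 is s-cis, with its oxygen on the same side of its bond to C5 as the double bond C6-C5.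

The setting, unless another is named: electronic energy, B3LYP-D3(BJ)/def2-SVP, the gas phase, with a barrier measured from the complex of the two partners. By bond order is meant the Wiberg bond order in the IAO basis, by charge the IAO charge.

The pairs to look at along the path are C4 with C6 and N2 with C5. 2% of the way along the stretch of the path in which the bonds change, the electronic energy at B3LYP-D3(BJ)/def2-SVP in the gas phase lies 3.7 kcal/mol above the complex of the two partners; C4-C6 measures 2.62 Å (bond order 0.09), N2-C5 measures 2.77 Å (0.04).

Where does the transition state lie? 31% of the stretch of the path in which the bonds change lies before the transition state. The path reaches that saddle point with a barrier of 8.9 kcal/mol in electronic energy above the complex of the two partners at B3LYP-D3(BJ)/def2-SVP in the gas phase. Beside it stands a barrier of 11.1 kcal/mol in electronic energy above the complex of the two partners at ωB97M-V/def2-TZVP//B3LYP-D3(BJ)/def2-SVP in the gas phase.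

How far have the bond changes come there? Judged by how far the bond changes have come at the transition state, 28% on average (under 40% early, over 60% late), the transition state is early; the per cent of the stretch says where it lies on the way, which is another measure. Which of the two new bonds has come further at that point? At the transition state, C4-C6 is further along than N2-C5.

Do the bonds change together or one after the other? Along the path N2-C5 lags behind C4-C6. Along the path the bonds change in one stage. For the two new bonds, C4-C6 reaches half of its change at 37% of the stretch of the path in which the bonds change, and N2-C5 reaches half of its change at 65% of that stretch.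

N2 and C5 are the atoms to look at next, with C4 and C6 beside them. 99% of the way along the stretch of the path in which the bonds change, the electronic energy at B3LYP-D3(BJ)/def2-SVP in the gas phase lies 23.9 kcal/mol below the complex of the two partners; C4-C6 measures 1.55 Å (bond order 0.97), N2-C5 measures 1.65 Å (0.83). The path goes on beyond the point at 99% of that stretch: the energy there is still 3.0 kcal/mol above the minimum at the product end of the path. The calculation gives a reaction energy that comes to -26.9 kcal/mol in electronic energy between the minima at the two ends of the path at B3LYP-D3(BJ)/def2-SVP in the gas phase. B3LYP-D3(BJ)/def2-SVP puts this step's reaction energy too high: on the same geometries ωB97M-V/def2-TZVP gives -35.7 kcal/mol.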